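`CC[C@]1(C(=O)OC)C[C@@H:7]2[N:9]=[N:8][C@H:2]1[CH:1]=[N:3]2>>CC[C@]1(C(=O)OC)C[CH:7]=[N:3][CH:1]=[CH:2]1.[N:8]#[N:9]`

`COC(=O)[C@@]1(NC(C)=O)C[C@@H:7]2[N:9]=[N:8][C@H:2]1[CH:1]=[N:3]2>>COC(=O)[C@@]1(NC(C)=O)C[CH:7]=[N:3][CH:1]=[CH:2]1.[N:8]#[N:9]`

The two reactions shown share their class: either one, taken from left to right as drawn, is a retro-Diels-Alder loss of dinitrogen from the bridged adduct of an azine and an alkene or allene.

One swap separates the two: the ethyl member has an ethyl group on the ring carbon that bears no hydrogen, and the acetamido member has an acetamido group on that same carbon. Everything else in the drawing is shared, so the bond bookkeeping gets done once.

Left-hand side, both members: one bridged bicyclic molecule. Bridgeheads are C2 and C7, and three bridges of two atoms each link them: N8-N9, N3-C1, and a carbon bridge made of the substituted ring carbon plus a methylene. Right-hand side: two molecules, dinitrogen and a monocycle. Note for later: the monocycle has six ring atoms.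

Bond changes, reading left to right. C2-N8 and N9-C7 are gone, which is what cuts the N8-N9 bridge out and leaves N8 and N9 as the dinitrogen. N8-N9 rises to a triple bond. C2-C1 rises to a double bond, C7-N3 rises to a double bond, and N3-C1 drops to a single bond. All of these new multiple bonds join atoms already bonded on the left-hand side.

Where the swapped group sits: on neither bridgehead. Its ring carbon is bonded directly to C2, so on the left-hand side the group stands next to an atom whose bonds change, and the methylene lies between that carbon and C7. On the right-hand side the group keeps this place, now next to the C2-C1 double bond.

The reaction energies compared come from the single level B3LYP-D3(BJ)/def2-SVP, for the gas phase; lower means more negative or less positive, and a lower member is named only where the two differ by more than 1.0 kcal/mol; one definition serves both members: right-hand side less left-hand side, taken between the separate, relaxed molecules of the two sides; the four numbers rest on the structures optimised at B3LYP-D3(BJ)/def2-SVP, on which the harmonic frequencies are computed at the same level; each free energy is that of ideal gases at 1 atm and 298.15 K; where one molecule becomes two, vibration is traded for the free motion of a further molecule, and the entropy so gained puts the reaction energy in free energy below the electronic one.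

In electronic energy the ethyl member shows a reaction energy of -30.4 kcal/mol, the acetamido member one of -31.5 kcal/mol: a difference of 1.1 kcal/mol, and the acetamido member lies lower.

Taken in free energy, the reaction energy is -46.0 kcal/mol in the ethyl member's case and -46.9 kcal/mol in the acetamido member's; the two differ by 0.9 kcal/mol: too close to call.

On paper, the acetamido member's reaction forwards and the ethyl member's backwards add up to an exchange, whose energy is the acetamido member's reaction energy less the ethyl member's.

The shifts from electronic energy to free energy are -15.6 kcal/mol (the ethyl member) and -15.4 kcal/mol (the acetamido member); the difference was -1.1 kcal/mol and becomes -0.9 kcal/mol: a change of 0.2 kcal/mol.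

In this class, where 416 pairs of 385 reactions are counted, a reaction energy shifts by 15.3 kcal/mol in the median, a difference by 0.2 kcal/mol (sizes only); eight in ten differences change by 0.4 kcal/mol at most; a lower member is named in electronic energy in 191 pairs; in free energy that member stays lower in 174, gives way in none, and the call is too close in 17; this pair is one of the pairs counted for the class.

For one more pair from the class, the difference in free energy can be put equal to the one in electronic energy, a rule that is off by 0.4 kcal/mol or less eight times out of ten; the lower member stays the lower in 174 of 191 pairs that can be ranked; for a single reaction energy the median shift is 15.3 kcal/mol: at least twice a difference's 0.2 kcal/mol; what is measured is the change of the kind of energy, not the error of the harmonic treatment.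

In this pair the difference changes by 0.2 kcal/mol, within the rule's 0.4 kcal/mol; in electronic energy the lower reaction energy belongs to the acetamido member; in free energy the call is too close.

How often such an estimate holds was counted on some computed cases of the class; for further cases it may hold less often.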